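In `FC(F)[C:2]1=[CH:6][CH2:1][N:3]=[N:8][CH2:5]1`, a difluoromethyl group sits on the ring carbon C2, which is doubly bonded to C6 and singly bonded to the methylene carbon C5; a second methylene carbon, C1, stands on C6. As drawn, the reaction is `FC(F)[C:2]1=[CH:6][CH2:1][N:3]=[N:8][CH2:5]1>>FC(F)[C:2]([CH:6]=[CH2:1])=[CH2:5].[N:3]#[N:8]`. The step drawn here, read from left to right, is a retro-Diels-Alder loss of dinitrogen from a 3,6-dihydropyridazine to a diene. The reactant is a six-membered ring of four carbons and two nitrogens, in which N3 and N8 share a double bond. Each nitrogen holds one methylene carbon: N3 is bonded to C1, and N8 to C5. C1-N3 and C5-N8 break. In the same step, C1-C6 and C2-C5 each rise to a double bond, and C6-C2 drops to a single bond. N8-N3 becomes the triple bond of `N#N`. The carbon product is the diene `[CH2:1]=[CH:6][C:2](=[CH2:5])C(F)F`, with C1 and C5 as its methylene ends. No structure was relaxed in a solvent model: each such model acts on the gas-phase geometries as they are; a barrier is counted from the reactant at its lowest located minimum; the level is B3LYP-D3(BJ)/def2-SVP throughout, and the kind of energy is electronic. This step's barrier is 10.1 kcal/mol in the gas phase and 12.5 kcal/mol in a conductor-like polarizable continuum model of acetonitrile, a shift of +2.4 kcal/mol with the change of medium. Across the 345 steps counted in this class, the shifts centre on a median of +1.9 kcal/mol, with eight of ten inside +0.8 kcal/mol to +2.3 kcal/mol; this step is one of the counted; it lies above that span. Should a further step of the class come up, add 1.9 kcal/mol to its barrier in the gas phase to estimate the one in the conductor-like model of acetonitrile; the margin on that is 1.1 kcal/mol, the span's greatest distance from the median; the margin is as wide as the shift scatters in the class and says nothing of a model's accuracy; with 1.1 kcal/mol of margin on 1.9 kcal/mol, eight cases of ten share the sign of the shift, while its size runs from +0.8 kcal/mol to +2.3 kcal/mol. Taking this step as the case, 10.1 kcal/mol plus 1.9 kcal/mol is 12.0 kcal/mol; in the conductor-like model of acetonitrile the calculation finds 12.5 kcal/mol, and that leaves 0.5 kcal/mol, inside the margin; with nothing added the gap would be 2.4 kcal/mol; the margin goes by the span's longer side, so a step past the end that lies nearer the median may still be inside it.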